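What is the barrier of the step below, and from where and at which level is it counted?

In `CC(=O)OC[n:3]1[n:9][cH:4][n:7][n:5]1` a methylene carbon sits on N3 and links it to the oxygen of an ester group, while C4 carries a single hydrogen. The ring has five members, four nitrogens and one carbon. The step as drawn is `CC(=O)OC[n:3]1[n:9][cH:4][n:7][n:5]1>>CC(=O)OC[N-:3][N+:9]#[CH:4].[N:7]#[N:5]`. As drawn, from left to right, this step is a loss of dinitrogen from a 2-substituted tetrazole to a nitrile imine. The bonds C4-N7 and N3-N5 break, N5 and N7 leave as `N#N`, and N3, N9 and C4 stay in `C#[N+][N-]COC(C)=O`.

From these structures the forecaster reasoned that the very stable dinitrogen would roughly offset the lost aromatic ring and the cost of a charge-separated dipole. With only a hydrogen on C4, the dipole should be poorly stabilised, and the reaction should end uphill. The forecaster assumed that the saturated linker would leave the ester group only a mild inductive pull on N3. As for the barrier, the forecaster argued that breaking two ring bonds synchronously would demand distortion of the ring before the departing dinitrogen repays anything. Nothing in this substrate should lower that barrier, with C4 unsubstituted.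

The answer needs a convention. What follows is electronic energy at ωB97M-V/def2-TZVP on geometries from B3LYP-D3(BJ)/def2-SVP in the gas phase, with each barrier counted from the reactant at its lowest located minimum, wherever nothing else is named. For the saddle point itself, the calculation finds a 48.3 kcal/mol barrier at ωB97M-V/def2-TZVP//B3LYP-D3(BJ)/def2-SVP in the gas phase, in electronic energy, above the reactant at its lowest located minimum. The blind forecast of 42.0 kcal/mol for the barrier in electronic energy above the reactant at its lowest located minimum at ωB97M-V/def2-TZVP//B3LYP-D3(BJ)/def2-SVP in the gas phase was 6.3 kcal/mol too low.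

The starting point comes next. This step has one reactant, and its path has a minimum of its own at the reactant end. The second starting point yields a 48.3 kcal/mol barrier at ωB97M-V/def2-TZVP//B3LYP-D3(BJ)/def2-SVP in the gas phase, in electronic energy, above the minimum at the reactant end of the path.

The level is the other thing that the word covers. Only the energy method changes in what comes now, on the same geometries. One set of structures, the saddle point and the minima on both sides as optimised at B3LYP-D3(BJ)/def2-SVP, gives a barrier in electronic energy above the reactant at its lowest located minimum in the gas phase of 42.1 kcal/mol at B3LYP-D3(BJ)/def2-SVP, 47.3 kcal/mol at M06-2X/6-311+G(d,p), 50.0 kcal/mol at M06-2X/6-31G(d), 47.7 kcal/mol at M06-2X/def2-TZVP and 48.3 kcal/mol at ωB97M-V/def2-TZVP. Taken one at a time, in electronic energy in the gas phase, the change from B3LYP-D3(BJ)/def2-SVP to M06-2X/6-31G(d)//B3LYP-D3(BJ)/def2-SVP raises the barrier, counted from the reactant at its lowest located minimum, by 7.9 kcal/mol. Next, in electronic energy in the gas phase, the change from B3LYP-D3(BJ)/def2-SVP to M06-2X/6-311+G(d,p)//B3LYP-D3(BJ)/def2-SVP raises the barrier, counted from the reactant at its lowest located minimum, by 5.2 kcal/mol. Finally, in electronic energy in the gas phase, the change from B3LYP-D3(BJ)/def2-SVP to M06-2X/def2-TZVP//B3LYP-D3(BJ)/def2-SVP raises the barrier, counted from the reactant at its lowest located minimum, by 5.6 kcal/mol.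

Where the step leads is the last question. The path ends with a 21.0 kcal/mol reaction energy at ωB97M-V/def2-TZVP//B3LYP-D3(BJ)/def2-SVP in the gas phase, in electronic energy, between the minima at the two ends of the path. The same path has a 19.8 kcal/mol reaction energy at B3LYP-D3(BJ)/def2-SVP in the gas phase, in electronic energy, between the minima at the two ends of the path. The two sides show a 22.8 kcal/mol reaction energy at ωB97M-V/def2-TZVP//B3LYP-D3(BJ)/def2-SVP in the gas phase, in electronic energy, between the separate, relaxed molecules of the two sides. The blind forecast of 8.0 kcal/mol for the reaction energy in electronic energy between the separate, relaxed molecules of the two sides at ωB97M-V/def2-TZVP//B3LYP-D3(BJ)/def2-SVP in the gas phase was 14.8 kcal/mol too low.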